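I look at the drawing: `COC(=O)[C@:6]12CC(C)(C)[C@H:3]([CH:8]=[CH:9]1)[O:4][C:7]2=O>>COC(=O)[C:6]1=[CH:9][CH:8]=[CH:3]C(C)(C)C1.O=[C:7]=[O:4]`. C6 carries the ester group and is bonded to the lactone carbonyl carbon C7. C3 carries the ring oxygen O4 and stands next to the carbon with two methyl groups. C8 and C9 are the alkene carbons between C3 and C6. The carbocycle has six atoms: C6, the methylene carbon, the dimethyl carbon, C3, C8 and C9. O4 and C7 form the bridge across it.

The step drawn here, read from left to right, is a retro-Diels-Alder loss of carbon dioxide from the bicyclic adduct of a 2-pyrone and an alkene.

Two bonds must break: C6-C7 and C3-O4. C7 leaves with O4 and its carbonyl oxygen as carbon dioxide. O4-C7 rises to a double bond. In the ring, C6-C9 rises to a double bond. C8-C3 rises to a double bond too. C9-C8 drops to a single bond. The ester group ends up on the new diene.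

How high is the climb? The forecaster reasoned that both bonds would break together. The forecaster expected the ester group on C6 to stabilise the transition state and the conjugated product. It reasoned that the departure of carbon dioxide should make the bond breaking easier. The forecaster reasoned that the opened cage and the conjugated diene should outweigh the two broken bonds. It concluded that the reaction should run downhill in electronic energy.

Now I need an energy. Unless something else is named, an energy here is an electronic energy at ωB97M-V/def2-TZVP on geometries from B3LYP-D3(BJ)/def2-SVP in the gas phase, and a barrier is counted from the reactant at its lowest located minimum. In the transition state here, the carbonyl of the ester group on C6 is s-cis to the forming C6-C9 double bond. For the climb to it, the calculation gives a barrier in electronic energy above the reactant at its lowest located minimum at ωB97M-V/def2-TZVP//B3LYP-D3(BJ)/def2-SVP in the gas phase that comes to 36.2 kcal/mol. The blind forecast of 32.0 kcal/mol for the barrier in electronic energy above the reactant at its lowest located minimum at ωB97M-V/def2-TZVP//B3LYP-D3(BJ)/def2-SVP in the gas phase was 4.2 kcal/mol too low.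

I go through the kinds of energy one at a time. With zero-point energy I have a barrier in electronic energy with zero-point energy above the reactant at its lowest located minimum at ωB97M-V/def2-TZVP//B3LYP-D3(BJ)/def2-SVP in the gas phase that comes to 33.8 kcal/mol. The enthalpy of activation is the enthalpy of the transition state minus that of the reactant. Here I write down a barrier in enthalpy above the reactant at its lowest located minimum at ωB97M-V/def2-TZVP//B3LYP-D3(BJ)/def2-SVP in the gas phase that comes to 34.1 kcal/mol. Then free energy, and the harmonic treatment brings a barrier in free energy (harmonic, 1 atm) above the reactant at its lowest located minimum at ωB97M-V/def2-TZVP//B3LYP-D3(BJ)/def2-SVP in the gas phase that comes to 33.5 kcal/mol. The low-mode treatment brings a barrier in free energy (low modes after Grimme, 1 atm) above the reactant at its lowest located minimum at ωB97M-V/def2-TZVP//B3LYP-D3(BJ)/def2-SVP in the gas phase that comes to 33.5 kcal/mol. The standard state is the last thing to vary. The harmonic case shows a barrier in free energy (harmonic, 1 M) above the reactant at its lowest located minimum at ωB97M-V/def2-TZVP//B3LYP-D3(BJ)/def2-SVP in the gas phase that comes to 33.5 kcal/mol. The low-mode case shows a barrier in free energy (low modes after Grimme, 1 M) above the reactant at its lowest located minimum at ωB97M-V/def2-TZVP//B3LYP-D3(BJ)/def2-SVP in the gas phase that comes to 33.5 kcal/mol.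

Now the starting point of the count. From the minimum at the reactant end of the path, I have a barrier in electronic energy above the minimum at the reactant end of the path at ωB97M-V/def2-TZVP//B3LYP-D3(BJ)/def2-SVP in the gas phase that comes to 36.2 kcal/mol.

Where does the step lead? I note a reaction energy in electronic energy between the minima at the two ends of the path at ωB97M-V/def2-TZVP//B3LYP-D3(BJ)/def2-SVP in the gas phase that comes to -9.0 kcal/mol. I also note a reaction energy in electronic energy between the minima at the two ends of the path at B3LYP-D3(BJ)/def2-SVP in the gas phase that comes to -13.4 kcal/mol. The step has a reaction energy in electronic energy between the separate, relaxed molecules of the two sides at ωB97M-V/def2-TZVP//B3LYP-D3(BJ)/def2-SVP in the gas phase that comes to -6.4 kcal/mol. The blind forecast of -17.0 kcal/mol for the reaction energy in electronic energy between the separate, relaxed molecules of the two sides at ωB97M-V/def2-TZVP//B3LYP-D3(BJ)/def2-SVP in the gas phase was 10.6 kcal/mol too low.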